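A: The forecaster's first thought concerned the diaryl thiourea in this reaction: `c1c(cc(/[CH:8]=[CH:7]/C(=O)c2oc3ccccc3n2)cc1)Cl.[CH:2]1=[CH:5][CH:9]=[CH:4]C1.c1c(cc(cc1C(F)(F)F)C(F)(F)F)NC(=S)Nc1cc(C(F)(F)F)cc(C(F)(F)F)c1>>C(=O)([C@H:7]1[C@H:4]2C[C@@H:2]([C@@H:8]1c1cc(Cl)ccc1)[CH:5]=[CH:9]2)c1nc2c(o1)cccc2.c1(cc(cc(C(F)(F)F)c1)NC(Nc1cc(cc(C(F)(F)F)c1)C(F)(F)F)=S)C(F)(F)F`.

A: As drawn, the step is a Diels-Alder reaction of an unsaturated carbonyl compound with a thiourea beside it.

B: What does the drawing demand?

A: C8-C2 and C7-C4 form. C7-C8, C2-C5 and C9-C4 drop to single bonds, and C5-C9 rises to a double bond.

B: And the thiourea?

A: The forecaster reasoned that the thiourea would stay unchanged and would only bind the carbonyl oxygen and the benzoxazole ring nitrogen. The forecaster argued that this binding would lower the acceptor orbital of the substrate further. It expected the acyl benzoxazole unit to be strongly electron-poor as well.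

B: Which end of the double bond did it pick?

A: The forecaster reasoned that C8 would be the electrophilic end as the carbon beta to the carbonyl. The forecaster expected C2 to attack C8 first. It expected enolate-like charge on C7 to be stabilised by the bound carbonyl, and it expected the C7-C4 bond to form behind C8-C2.

B: One transition state or more?

A: The forecaster pictured a single transition state with two clearly different forming bonds, C8-C2 the tighter of them. It thought the aryl group on C8 would temper that difference slightly, but it reasoned that the thiourea would push the other way.

B: And the height?

A: The forecaster reasoned from the intrinsic barrier of cyclopentadiene with a simple enone. It expected the beta aryl group to raise that barrier because the styryl conjugation would be lost. It expected the thiourea to bring the barrier down by its binding. The forecaster assumed that the partners would attract each other at the reference, and it reasoned that this would keep the barrier up.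

B: What stands behind the numbers?

A: The origin of geometries and energies is OrbMol v2 (a neural network potential). The potential approximates ωB97M-V with def2-TZVPD. A small network taught on similar steps at the potential's target DFT level corrected both geometries and energies. The measure is gas-phase electronic energy, from the minimum at the start of the path; at the reactant end the molecules form one complex.

B: How high is the climb?

A: For this step the calculation shows an activation barrier of 17.5 kcal/mol. The blind forecast of 15.0 kcal/mol for the barrier lies 2.5 kcal/mol under the calculated value. The barrier is counted from a single conformer and arrangement of the partners, and a lower one may exist.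

B: How do the two sides of the step compare?

A: Next comes a reaction energy of -16.1 kcal/mol between the path's two minima, with the products together as one complex. In the product the two new bonds appear as C8-C2 at 1.57 Å at the end of the path and C7-C4 at 1.59 Å at the end of the path.

B: What about the bonds of the substrate and the diene at the saddle point?

A: Bond orders are Wiberg values, by GFN2-xTB. The alkene carbons of the substrate show a bond order of 1.37 for C7-C8 at the transition state. The diene ring carries a bond order of 1.39 for C2-C5, a bond order of 1.38 for C5-C9 and a bond order of 1.54 for C9-C4. The two forming bonds carry a bond order of 0.41 for C8-C2 and a bond order of 0.15 for C7-C4.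

B: And their lengths there?

A: The computed structure shows C8-C2 at 2.02 Å at the transition state. The guess of 2.08 Å for C8-C2 is 0.06 Å longer than the calculated value. The second forming bond appears as C7-C4 at 2.55 Å in the transition structure. The forecast of 2.60 Å for C7-C4 is 0.05 Å longer than the calculated value. Not drawn is a hydrogen bond at all three points, from a hydrogen on nitrogen of the diaryl thiourea to a carbonyl oxygen. Not drawn is a hydrogen bond at all three points, from another hydrogen on nitrogen of the diaryl thiourea to a ring nitrogen. The carbonyl group on the alkene lies away from the diene (exo), and the other approach is not told here.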